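At the reactant end of the path, before any bond has started to change, two separate molecules enter the step, each with its drawn bonds intact. The whole change, with the reacting atoms labelled, is `C=C[C:7]#[N+:9][O-:8].O=C1C=CC(=O)N1C[CH:1]=[CH2:2]>>C=C[C:7]1=[N:9][O:8][C@@H:1](CN2C(=O)C=CC2=O)[CH2:2]1`. As drawn, from left to right, this step is a 1,3-dipolar cycloaddition of a nitrile oxide to an alkene.

The nitrile oxide is `C=C[C:7]#[N+:9][O-:8]`. Its three-atom unit runs from C7 through N9 to O8: C7 is triply bonded to N9, N9 carries a formal positive charge, and O8, singly bonded to N9, carries a formal negative charge. C7 has one further substituent, a vinyl group, so a carbon-carbon double bond stands directly next to this reacting carbon. The alkene is `O=C1C=CC(=O)N1C[CH:1]=[CH2:2]`. Its reacting double bond is C2-C1. C2 is a methylene end with two hydrogens, and C1 carries one hydrogen and a methylene group. That methylene group joins C1 to the nitrogen of a five-membered imide ring, in which two carbonyl groups flank the nitrogen and the two remaining ring carbons share a double bond of their own. This ring double bond and the double bond of the vinyl group are drawn unchanged on both sides of the arrow.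

Reading across the arrow, C7-C2 forms, and O8-C1 forms in the same step. The two ends of the three-atom unit are thereby tied to the two carbons of the alkene: C7 to the methylene end C2, O8 to the substituted carbon C1. C7-N9 drops to a double bond, and C2-C1 drops to a single bond. N9-O8 is drawn as a single bond on both sides of the arrow, and the product structure carries no formal charges on N9 and O8.

The product is `C=C[C:7]1=[N:9][O:8][C@@H:1](CN2C(=O)C=CC2=O)[CH2:2]1`. Its new five-membered ring runs through C7, N9, O8, C1 and C2 and back to C7. In this ring C7 still bears the vinyl group, C2 is a ring methylene between C7 and C1, and C1 is a stereocentre, drawn as one configuration, that bears the methylene group leading to the imide nitrogen. At the saddle point the reacting atoms form a ring of five atoms.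

Energies are electronic, at B3LYP-D3(BJ)/def2-SVP in the gas phase, counted from the complex of the two partners; how far a bond has come means the share made of its change in Wiberg bond order between the path's two ends. 14.3 kcal/mol up to the saddle point, -38.0 kcal/mol from end to end of the path. The saddle point has C7-C2 at 2.17 Å (bond order 0.31) and O8-C1 at 2.41 Å (bond order 0.20). The 1,461 steps of its class, computed alike, have a median of 26% for how far the two forming bonds have come at the saddle point, and eight of ten lie between 21% and 31%; here it is 27% on the mean: this step lies inside that span. Halved at the median of their reaction energies, -34.6 kcal/mol, these steps show a median of 24% at the saddle points of the more downhill half and of 29% in the other half: in this class the bonds have come less far at the saddle points of the more downhill steps; this step is of the more downhill half. Beside two other classes computed alike, from the most downhill on, each with its median reaction energy and the median of how far the bonds have come at its saddle points: this step's own class, 1,461 steps: -34.6 kcal/mol, 26%; 36 steps of the kind a transfer of two hydrogens from an amine borane to an imine: -19.1 kcal/mol, 38%; 34 steps of the kind a Nazarov cyclisation: -2.8 kcal/mol, 45%. Within 5 points of the median of this step's class: there lie eight of ten or more of its steps, and so much a next step of the class has to allow for; less far the more downhill that next step is. B3LYP-D3(BJ)/def2-SVP puts this step's reaction energy too high: on the same geometries ωB97M-V/def2-TZVP gives -46.3 kcal/mol. At ωB97M-V/def2-TZVP the median reaction energy for this step's class would be about -45 kcal/mol in place of -34.6 kcal/mol.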